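`CCC[N-:2]/[N+:8](C)=[N:3]/C.CC(=O)[C:4]#[CH:1]`

Take N3-C4, N2-C1, N3-N8 and C4-C1: which of these have to be made, and which have to give up bond order, in `CCC[N-:2]/[N+:8](C)=[N:3]/C.CC(=O)[C:4]#[CH:1]>>CCC[N:2]1[N:8](C)[N:3](C)[C:4](C(C)=O)=[CH:1]1`? As drawn, from left to right, this step is a 1,3-dipolar cycloaddition of an azimine to an alkyne.

N3-C4 and N2-C1 are the two bonds that form; neither exists in the reactants. N3-N8 drops to a single bond, and C4-C1, a triple bond as drawn, drops to a double bond. N2-N8 is drawn as a single bond on both sides of the arrow. No bond breaks as drawn.

What do the two molecules bring to those atoms? The azimine `CCC[N-:2]/[N+:8](C)=[N:3]/C` is an open chain of three nitrogens, N2, N8 and N3. N2 is one end of the chain; it carries a propyl group and a formal negative charge. N8 is the middle atom; it carries a methyl group and a formal positive charge. N3 is the other end, double-bonded to N8 and carrying a methyl group of its own. The alkyne `[CH:1]#[C:4]C(C)=O` is a ketone with its triple bond at the end of the chain: C1 carries one hydrogen, and C4 carries the acetyl group.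

Which end meets which carbon? The methyl-bearing N3 joins C4, the carbon with the acetyl group, and the propyl-bearing N2 joins C1, the carbon with the hydrogen.

What is new in the product? `CCC[N:2]1[CH:1]=[C:4](C(C)=O)[N:3](C)[N:8]1C` has a five-membered ring of the three nitrogens and the two alkyne carbons. The ring's one double bond is C4-C1, and the formal charges on N2 and N8 are gone. Each ring atom keeps the group it brought: propyl on N2, methyl on N8 and N3, acetyl on C4, hydrogen on C1.

Both barriers are electronic energies in the gas phase, counted from the separated molecules, on geometries from B3LYP-D3(BJ)/def2-SVP. This step's barrier is 18.6 kcal/mol at B3LYP/def2-SVP and 9.3 kcal/mol at B3LYP-D3(BJ)/def2-SVP: it moves by -9.3 kcal/mol. Of its class 255 steps are computed alike: for them that move has a median of -8.8 kcal/mol, and eight of ten lie between -10.2 kcal/mol and -7.4 kcal/mol: this step lies inside that span. In eight of ten or more of these steps the class's median, added to the barrier at B3LYP/def2-SVP, gave the barrier at B3LYP-D3(BJ)/def2-SVP to within 1.4 kcal/mol: on a next step of the class computed alike allow for that much. Held against this step: the sum, 9.8 kcal/mol, lies 0.5 kcal/mol from the barrier at B3LYP-D3(BJ)/def2-SVP, 9.3 kcal/mol: inside the allowance.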